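Six reacting atoms form the ring in which the bonds change, and the drawn reaction shows where they sit: `CC(=O)O/[CH:2]=[CH:7]/[C:8](C)=[CH2:5].O=C[CH:4]=[CH2:3]>>CC(=O)O[C@H:2]1[CH:7]=[C:8](C)[CH2:5][CH2:3][C@H:4]1C=O`. The step drawn here, read from left to right, is a Diels-Alder reaction. Partner A is `[CH2:5]=[C:8](C)/[CH:7]=[CH:2]/OC(C)=O`, which bears C2, C5, C7 and C8, and partner B is `[CH2:3]=[CH:4]C=O`, which bears C3 and C4. The ring runs through C2, C7, C8, C5, C3 and C4. Two bonds form, C5-C3 and C2-C4. C8-C7 rises to a double bond, while C5-C8, C7-C2 and C3-C4 each drop to a single bond. C5 and C3 are methylene ends; C2 bears the acetoxy group, C8 a methyl group and C4 the formyl group. The structures leave three questions open. Do the two new bonds progress evenly? Which partner gives electrons? What does it cost to bend each partner into shape?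

The calculation locates an endo transition state, with the formyl group as the reference group, and its geometry shows 2.06 Å for C5-C3 and 2.63 Å for C2-C4 at the transition state. The path ends with C5-C3 measuring 1.53 Å at the product end of the path and C2-C4 measuring 1.54 Å. How far has each bond come? The bond orders are of Wiberg's kind, in the IAO basis and the charges are IAO charges, at B3LYP-D3(BJ)/def2-SVP. The saddle point carries a bond order of 0.47 for C5-C3 at the transition state and a bond order of 0.17 for C2-C4. C5-C3 stands at 45% of its change in bond order, and C2-C4 stands at 17% of its change in bond order. Along the path C5-C3 changes before C2-C4. Along the path the bonds change in one stage, and the transition state is early.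

As for the electrons, partner A has given up 0.17 e of charge at the transition state, and partner B has taken up 0.17 e of charge at the transition state. Among the frontier orbitals, the gap from the HOMO of partner A to the LUMO of partner B at B3LYP-D3(BJ)/def2-SVP, 4.1 eV, is smaller than the gap from the HOMO of partner B to the LUMO of partner A at B3LYP-D3(BJ)/def2-SVP, 6.2 eV.

How high is the climb to this point? Here the level is ωB97M-V/def2-TZVP//B3LYP-D3(BJ)/def2-SVP in the gas phase, energies are told in electronic energy and a barrier is measured from the separated molecules, save where something else is named. The computed climb is a 13.9 kcal/mol barrier above the separated molecules, in electronic energy at ωB97M-V/def2-TZVP//B3LYP-D3(BJ)/def2-SVP in the gas phase. For the cost of bending, the 16.4 kcal/mol of electronic energy to distort partner A, the 10.2 kcal/mol of electronic energy to distort partner B and the electronic interaction energy of -20.8 kcal/mol between them add up to the barrier of 5.8 kcal/mol in electronic energy above the separated molecules at B3LYP-D3(BJ)/def2-SVP in the gas phase. Where does the step end? The product side lies at a reaction energy of -46.4 kcal/mol between the separate, relaxed molecules of the two sides, in electronic energy at ωB97M-V/def2-TZVP//B3LYP-D3(BJ)/def2-SVP in the gas phase.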